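`Fc1ccc(-c2cn3c(n2)s[c:6](c3)[Cl:5])cc1.c1c[c:2](ccc1)[O-:3]`

What does it take to put the oxygen of the phenoxide in place of the chlorine on C6 in `Fc1ccc(-c2cn3c(n2)s[c:6](c3)[Cl:5])cc1.c1c[c:2](ccc1)[O-:3]>>n12c[c:6](sc2nc(-c2ccc(cc2)F)c1)[O:3][c:2]1ccccc1.[Cl-:5]`? The change drawn is an attack of an anionic nucleophile at a halogen-bearing aromatic carbon. The substrate is built from two fused five-membered rings, with a fluorinated phenyl ring on one of them and a sulfur atom in the other. C6 lies in the ring that holds sulfur, and it is bonded to the sulfur atom, to a ring carbon that bears hydrogen, and to Cl5. O3 carries the formal negative charge of the phenoxide and is bonded to C2 of its phenyl ring. As drawn, C6-O3 forms and C6-Cl5 breaks, and the chlorine leaves as chloride. In the product O3 is bonded to both C6 and C2, so one oxygen atom joins the two ring systems. Several questions are open. How long are the two reacting bonds at the transition state? How far has each of them changed there? Does charge pass between the two partners, and in which direction? What is the barrier, and where does the step finish?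

The optimised structures contain C6-Cl5 measuring 1.72 Å at the path's reactant end and C6-O3 measuring 1.36 Å at the product end of the path. Set beside these two values stands 1.66 Å for C6-O3 and 1.83 Å for C6-Cl5 in the transition structure. For the extent of change, Wiberg bond orders and charges are from GFN2-xTB. The saddle-point structure carries a bond order of 0.64 for C6-O3 at the transition state and a bond order of 0.85 for C6-Cl5. The bond that joins O3 to its phenyl ring, drawn single on both sides, has a bond order of 1.11 for C2-O3. Turning to the partners, the phenoxide has given up charge at the saddle point, and the substrate has taken up charge at the transition state. For the energies, gas-phase free energy (298 K and 1 atm, Grimme's treatment of low modes) is meant, measured from the two partners' complex, if nothing else is said. The origin of both energies and geometries is OrbMol v2 (a neural network potential). For this step the computation yields a 27.6 kcal/mol barrier. The step as a whole comes out with a reaction energy of -15.7 kcal/mol between the two end minima, where the products remain together as one complex. The barrier comes from a single starting conformer. The potential aims to copy ωB97M-V in def2-TZVPD. A fit to DFT on similar steps lowered the energy of the saddle point by three tenths of a kcal/mol.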